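Which bonds does the step `CC(=O)/[CH:1]=[N+:9](/C)[O-:5].C[C:3]#[C:6]Br>>CC(=O)[C@H:1]1[N:9](C)[O:5][C:6](Br)=[C:3]1C` make and break, and what barrier does the calculation find for it at two levels of theory? The step drawn here, read from left to right, is a 1,3-dipolar cycloaddition of a nitrone to an alkyne.

Two bonds have to be made, C1-C3 and O5-C6, and none is broken outright. C1-N9 drops to a single bond, and C3-C6 drops from a triple to a double bond.

The nitrone `CC(=O)/[CH:1]=[N+:9](/C)[O-:5]` supplies a chain of three atoms, C1, N9 and O5, with C1 and O5 at its ends. C1 bears one hydrogen and an acetyl group and is doubly bonded to N9. N9 bears a methyl group as well as O5 and carries the formal positive charge. O5 is bonded to N9 alone and carries the formal negative charge. The alkyne `C[C:3]#[C:6]Br` supplies the triple-bonded pair C3 and C6: C3 bears a methyl group and C6 a bromine atom. C3 is the atom that meets C1, and C6 is the atom that meets O5. At the saddle point the reacting atoms form a ring of five atoms, and the carbonyl of the acetyl group is s-trans to the reacting C1-N9 double bond.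

The product `CC(=O)[C@H:1]1[N:9](C)[O:5][C:6](Br)=[C:3]1C` is a neutral ring in which N9 and O5 stand side by side, and the formal charges of the nitrone are gone. C1 is now a saturated stereocentre, joined to C3 by the new bond, and C6 now carries O5 beside its bromine atom, with the remaining double bond of the ring between C3 and C6.

Counted from the separated molecules: electronic energies, gas phase, geometries from B3LYP-D3(BJ)/def2-SVP throughout. From B3LYP-D3(BJ)/def2-SVP to ωB97M-V/def2-TZVP this step's barrier goes from 8.7 kcal/mol to 12.6 kcal/mol: by +3.9 kcal/mol. The 194 steps of its class computed alike show +4.8 kcal/mol in the median for that change, eight of ten between +3.5 kcal/mol and +5.6 kcal/mol: this step lies inside that span. A next step of this class computed alike: its barrier at B3LYP-D3(BJ)/def2-SVP plus the class's median, give or take 1.3 kcal/mol, is what to expect at ωB97M-V/def2-TZVP: it held in eight of ten or more of these steps. On this step itself 8.7 kcal/mol with the median added gives 13.5 kcal/mol, 0.9 kcal/mol from the 12.6 kcal/mol at ωB97M-V/def2-TZVP: within that allowance.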